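`Fc1ccc([C:9]#[N+:5][S-:6])cc1.CC(C)(C)[C:4]#[CH:7]`

The para-fluorophenyl ring sits on C9 and the tert-butyl group on C4 in `Fc1ccc([C:9]#[N+:5][S-:6])cc1.CC(C)(C)[C:4]#[CH:7]>>CC(C)(C)[c:4]1[c:9](-c2ccc(F)cc2)[n:5][s:6][cH:7]1`. C9 is triply bonded to N5, which bears the positive charge, and S6, bonded to N5, bears the negative charge. C7, the other alkyne carbon, carries hydrogen alone. Two bonds must form, C9-C4 and S6-C7. The product holds a five-membered ring of three carbons, one nitrogen and one sulfur. As drawn, from left to right, this step is a 1,3-dipolar cycloaddition of a nitrile sulfide to an alkyne.

How high is the barrier of this step, and how far does its number depend on the kind of energy, the level and the medium? One saddle point can be quoted in several correct ways. The convention comes first. Barriers are counted from the separated molecules; unless something else is named they are given in electronic energy, in the gas phase, at ωB97M-V/def2-TZVP//B3LYP-D3(BJ)/def2-SVP. This saddle point carries a 16.0 kcal/mol barrier in electronic energy above the separated molecules at ωB97M-V/def2-TZVP//B3LYP-D3(BJ)/def2-SVP in the gas phase.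

What happens to that figure once the molecules vibrate? Zero-point energy is the vibrational energy that molecules keep even in their lowest vibrational state. With that term the step shows a 16.5 kcal/mol barrier in electronic energy with zero-point energy above the separated molecules at ωB97M-V/def2-TZVP//B3LYP-D3(BJ)/def2-SVP in the gas phase. Going from electronic energy to electronic energy with zero-point energy at B3LYP-D3(BJ)/def2-SVP in the gas phase moves the barrier, counted from the separated molecules, by 0.5 kcal/mol, which counts as about the same. Enthalpy comes next, with a 16.3 kcal/mol barrier in enthalpy above the separated molecules at ωB97M-V/def2-TZVP//B3LYP-D3(BJ)/def2-SVP in the gas phase. Going from electronic energy to enthalpy at B3LYP-D3(BJ)/def2-SVP in the gas phase moves the barrier, counted from the separated molecules, by 0.3 kcal/mol, which counts as about the same.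

And the free energy? The harmonic treatment gives a 28.0 kcal/mol barrier in free energy (harmonic, 1 atm) above the separated molecules at ωB97M-V/def2-TZVP//B3LYP-D3(BJ)/def2-SVP in the gas phase. Going from electronic energy to free energy (harmonic, 1 atm) at B3LYP-D3(BJ)/def2-SVP in the gas phase raises the barrier, counted from the separated molecules, by 12.1 kcal/mol. The treatment of the low modes comes next, with a 29.1 kcal/mol barrier in free energy (low modes after Grimme, 1 atm) above the separated molecules at ωB97M-V/def2-TZVP//B3LYP-D3(BJ)/def2-SVP in the gas phase. Going from electronic energy to free energy (low modes after Grimme, 1 atm) at B3LYP-D3(BJ)/def2-SVP in the gas phase raises the barrier, counted from the separated molecules, by 13.2 kcal/mol. The standard state is the remaining choice, and here the step has a 26.2 kcal/mol barrier in free energy (harmonic, 1 M) above the separated molecules at ωB97M-V/def2-TZVP//B3LYP-D3(BJ)/def2-SVP in the gas phase. The same choice with the low modes treated gives a 27.2 kcal/mol barrier in free energy (low modes after Grimme, 1 M) above the separated molecules at ωB97M-V/def2-TZVP//B3LYP-D3(BJ)/def2-SVP in the gas phase. Going from electronic energy to free energy (harmonic, 1 M) at B3LYP-D3(BJ)/def2-SVP in the gas phase raises the barrier, counted from the separated molecules, by 10.2 kcal/mol, and going from electronic energy to free energy (low modes after Grimme, 1 M) at B3LYP-D3(BJ)/def2-SVP in the gas phase raises the barrier, counted from the separated molecules, by 11.3 kcal/mol.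

Does the number stay put when the geometries stay and the level changes? On the geometries optimised at B3LYP-D3(BJ)/def2-SVP, the saddle point's and those of the minima on both sides, the barrier in electronic energy above the separated molecules in the gas phase comes to 12.3 kcal/mol at B3LYP-D3(BJ)/def2-SVP, 17.5 kcal/mol at M06-2X/6-311+G(d,p), 18.7 kcal/mol at M06-2X/def2-TZVP, 17.0 kcal/mol at ωB97X-D/6-311+G(d,p) and 16.0 kcal/mol at ωB97M-V/def2-TZVP. Each level has its own distance from the one that supplied the geometries. Going from B3LYP-D3(BJ)/def2-SVP to M06-2X/6-311+G(d,p)//B3LYP-D3(BJ)/def2-SVP, in electronic energy in the gas phase, raises the barrier, counted from the separated molecules, by 5.2 kcal/mol, and going from B3LYP-D3(BJ)/def2-SVP to M06-2X/def2-TZVP//B3LYP-D3(BJ)/def2-SVP, in electronic energy in the gas phase, raises the barrier, counted from the separated molecules, by 6.4 kcal/mol. In the same comparison, going from B3LYP-D3(BJ)/def2-SVP to ωB97X-D/6-311+G(d,p)//B3LYP-D3(BJ)/def2-SVP, in electronic energy in the gas phase, raises the barrier, counted from the separated molecules, by 4.6 kcal/mol.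

Which way does a surrounding medium move the barrier, and by how much? The first medium comes in two models: going from the gas phase to a conductor-like polarizable continuum model of acetonitrile at B3LYP-D3(BJ)/def2-SVP, in electronic energy, raises the barrier, counted from the separated molecules, by 2.9 kcal/mol, and going from the gas phase to the SMD (solvation model based on density) continuum model of acetonitrile at B3LYP-D3(BJ)/def2-SVP, in electronic energy, raises the barrier, counted from the separated molecules, by 3.5 kcal/mol. The second medium also comes in two: going from the gas phase to a conductor-like polarizable continuum model of toluene at B3LYP-D3(BJ)/def2-SVP, in electronic energy, raises the barrier, counted from the separated molecules, by 1.5 kcal/mol, and going from the gas phase to the SMD (solvation model based on density) continuum model of toluene at B3LYP-D3(BJ)/def2-SVP, in electronic energy, raises the barrier, counted from the separated molecules, by 2.8 kcal/mol.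

Where does the step lead? The step has a reaction energy in electronic energy between the minima at the two ends of the path at B3LYP-D3(BJ)/def2-SVP in the gas phase that comes to -65.8 kcal/mol. The step shows a reaction energy in electronic energy between the minima at the two ends of the path at ωB97M-V/def2-TZVP//B3LYP-D3(BJ)/def2-SVP in the gas phase that comes to -74.7 kcal/mol.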